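The ring in which the bonds change can be read off the chloro member, `Cl[C:8]1=[CH:4][CH:5]=[CH:2]C1.c1coc([CH:1]=[O:6])n1>>Cl[C@:8]12C[C@H:2]([CH:5]=[CH:4]1)[O:6][C@H:1]2c1ncco1`: C8, C4, C5 and C2 of the carbon ring, joined by C1 and O6 of the aldehyde, six atoms in all. What has to be known about this ring? To begin with, which bonds are at stake. Two bonds form, C8-C1 and C2-O6. C4-C5 rises to a double bond. C8-C4 drops to a single bond. C5-C2 drops to a single bond. C1-O6 drops to a single bond.

The aldehyde `[O:6]=[CH:1]c1ncco1` is common to all four members. Only the group on C8 differs, and C8 belongs to the ring of six: it is the carbon at which C8-C1 forms. In the chloro member C8 carries a chlorine atom, as drawn above. The methyl member starts from `C[C:8]1=[CH:4][CH:5]=[CH:2]C1`, the methoxycarbonyl member from `COC(=O)[C:8]1=[CH:4][CH:5]=[CH:2]C1` and the methoxy member from `CO[C:8]1=[CH:4][CH:5]=[CH:2]C1`. Sorted by the atom joined to C8, they fall into three sets: carbon in the methyl and methoxycarbonyl members, oxygen in the methoxy member, chlorine in the chloro member.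

Does the group on C8 alter the height of the barrier, and does anything alter with it? Those questions stay open until the terms are fixed. The level is ωB97M-V/def2-TZVP//B3LYP-D3(BJ)/def2-SVP in the gas phase, the energies are given in electronic energy and a barrier is counted from the separated molecules, unless something else is named. Each member's transition state is the exo one; the endo paths are not compared here.

Set the chloro and methyl members side by side: the barrier in electronic energy above the separated molecules at ωB97M-V/def2-TZVP//B3LYP-D3(BJ)/def2-SVP in the gas phase for the chloro member, 18.5 kcal/mol, and that for the methyl member, 17.6 kcal/mol, are about the same. The remaining pair needs its own verdict, and the barrier in electronic energy above the separated molecules at ωB97M-V/def2-TZVP//B3LYP-D3(BJ)/def2-SVP in the gas phase for the methoxy member, 19.3 kcal/mol, is higher than that for the methoxycarbonyl member, 17.4 kcal/mol. Across the four members the calculation finds a range of 1.9 kcal/mol between the lowest and the highest value of the barrier in electronic energy above the separated molecules at ωB97M-V/def2-TZVP//B3LYP-D3(BJ)/def2-SVP in the gas phase in the series.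

What else changes from member to member along with the barrier? The reaction energy has to be checked on its own. In rising order of the reaction energy in electronic energy between the separate, relaxed molecules of the two sides at ωB97M-V/def2-TZVP//B3LYP-D3(BJ)/def2-SVP in the gas phase: the methyl member, -13.6 kcal/mol, and the chloro member, -13.1 kcal/mol, about the same; the methoxycarbonyl member, -9.9 kcal/mol, and the methoxy member, -9.4 kcal/mol, about the same.

Does the ring of six have one shape at its saddle point, or several? The distance to ask about is C2-O6, and in rising order of the length of C2-O6 at the transition state: the methoxy member, 1.85 Å, and the methoxycarbonyl member, 1.86 Å, about the same; the chloro member, 1.93 Å, and the methyl member, 1.93 Å, about the same. The other new bond needs its check as well. The calculation places C8-C1 at 2.08 Å at the transition state of the chloro member and C8-C1 at 2.08 Å at the transition state of the methyl member. For the remaining pair it has C8-C1 at 2.11 Å at the transition state of the methoxycarbonyl member and C8-C1 at 2.11 Å at the transition state of the methoxy member.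

Distances are one measure, and a second measure needs its definition. The bond orders are of Wiberg's kind, in the IAO basis, at B3LYP-D3(BJ)/def2-SVP. Where on the path does the saddle point stand? The transition state is central in all four members.

How evenly do the two new bonds change? One pair of members comes with a synchronicity of 0.99 at the transition state of the chloro member and a synchronicity of 0.98 at the transition state of the methyl member. The other pair comes with a synchronicity of 0.95 at the transition state of the methoxycarbonyl member and a synchronicity of 0.91 at the transition state of the methoxy member. C8-C1 and C2-O6 are about equally far along at the transition state of the chloro member, and at the transition state of the methyl member, C8-C1 and C2-O6 are about equally far along.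

A sceptic still asks what share of the change in bond order has been made at the saddle point. On average the two forming bonds stand at 48% of their change in bond order at the transition state of the chloro member, and on average the two forming bonds stand at 49% of their change in bond order at the transition state of the methyl member. On average the two forming bonds stand at 50% of their change in bond order at the transition state of the methoxycarbonyl member, and on average the two forming bonds stand at 50% of their change in bond order at the transition state of the methoxy member.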